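Question: for the step `CC(C)S(=O)(=O)[N:5]=[S@:2](C)[CH2:9][CH3:6]>>[CH2:6]=[CH2:9].CC(C)S(=O)(=O)[NH:5][S:2]C`, how high is the barrier at each level of theory on one set of optimised structures?

Answer: S2 carries a methyl group and the ethyl chain through C9, and it is drawn with a double bond to N5. N5 bears the isopropylsulfonyl group. C6 is the end carbon of the ethyl chain, bonded to C9, and it bears H6. Reading the two sides, H6-N5 forms, H6-C6 breaks, C9-S2 breaks, S2-N5 drops to a single bond, and C6-C9 rises to a double bond. As drawn, from left to right, this step is a syn elimination of a sulfilimine over five centres, the nitrogen taking the beta hydrogen, giving an alkene and a sulfenamide. The saddle point and the minima on both sides were optimised at B3LYP-D3(BJ)/def2-SVP; every other level here is a single point on those structures. How high is the barrier at the level of the geometry, what energy separates the two sides, and what do the other levels give?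

Unless the sentence names something else, read every energy as electronic energy at B3LYP-D3(BJ)/def2-SVP in the gas phase and every barrier as measured from the reactant at its lowest located minimum. For this step the calculation finds a 25.2 kcal/mol barrier at B3LYP-D3(BJ)/def2-SVP in the gas phase, in electronic energy, above the reactant at its lowest located minimum. Between the two sides of the reaction stands a 2.9 kcal/mol reaction energy at B3LYP-D3(BJ)/def2-SVP in the gas phase, in electronic energy, between the separate, relaxed molecules of the two sides.

What does the dispersion term contribute? Next comes a 24.5 kcal/mol barrier at B3LYP/def2-SVP//B3LYP-D3(BJ)/def2-SVP in the gas phase, in electronic energy, above the reactant at its lowest located minimum. Beside it stands a -4.6 kcal/mol reaction energy at B3LYP/def2-SVP//B3LYP-D3(BJ)/def2-SVP in the gas phase, in electronic energy, between the separate, relaxed molecules of the two sides. At B3LYP-D3(BJ)/def2-SVP, in electronic energy, the D3(BJ) dispersion term moves the barrier, counted from the reactant at its lowest located minimum, by 0.7 kcal/mol: the two values count as about the same.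

What comes of a change of basis set? On those geometries the calculation yields a 28.6 kcal/mol barrier at B3LYP-D3(BJ)/def2-TZVP//B3LYP-D3(BJ)/def2-SVP in the gas phase, in electronic energy, above the reactant at its lowest located minimum, and beside it stands a 5.1 kcal/mol reaction energy at B3LYP-D3(BJ)/def2-TZVP//B3LYP-D3(BJ)/def2-SVP in the gas phase, in electronic energy, between the separate, relaxed molecules of the two sides. With B3LYP-D3(BJ)/def2-SVP as the reference, B3LYP-D3(BJ)/def2-TZVP//B3LYP-D3(BJ)/def2-SVP gives a barrier, counted from the reactant at its lowest located minimum, that is 3.4 kcal/mol higher, in electronic energy in the gas phase.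

Now a change of functional, on each basis set in turn. On the same geometries the first of these levels yields a 29.5 kcal/mol barrier at ωB97X-D/def2-SVP//B3LYP-D3(BJ)/def2-SVP in the gas phase, in electronic energy, above the reactant at its lowest located minimum, along with a 1.8 kcal/mol reaction energy at ωB97X-D/def2-SVP//B3LYP-D3(BJ)/def2-SVP in the gas phase, in electronic energy, between the separate, relaxed molecules of the two sides. With B3LYP-D3(BJ)/def2-SVP as the reference, ωB97X-D/def2-SVP//B3LYP-D3(BJ)/def2-SVP gives a barrier, counted from the reactant at its lowest located minimum, that is 4.3 kcal/mol higher, in electronic energy in the gas phase. Its partner on the other basis set yields a 33.9 kcal/mol barrier at ωB97X-D/def2-TZVP//B3LYP-D3(BJ)/def2-SVP in the gas phase, in electronic energy, above the reactant at its lowest located minimum, along with a 5.5 kcal/mol reaction energy at ωB97X-D/def2-TZVP//B3LYP-D3(BJ)/def2-SVP in the gas phase, in electronic energy, between the separate, relaxed molecules of the two sides. With B3LYP-D3(BJ)/def2-SVP as the reference, ωB97X-D/def2-TZVP//B3LYP-D3(BJ)/def2-SVP gives a barrier, counted from the reactant at its lowest located minimum, that is 8.7 kcal/mol higher, in electronic energy in the gas phase.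

One level remains. There the calculation arrives at a 34.3 kcal/mol barrier at ωB97M-V/def2-TZVP//B3LYP-D3(BJ)/def2-SVP in the gas phase, in electronic energy, above the reactant at its lowest located minimum, along with a 5.4 kcal/mol reaction energy at ωB97M-V/def2-TZVP//B3LYP-D3(BJ)/def2-SVP in the gas phase, in electronic energy, between the separate, relaxed molecules of the two sides. With B3LYP-D3(BJ)/def2-SVP as the reference, ωB97M-V/def2-TZVP//B3LYP-D3(BJ)/def2-SVP gives a barrier, counted from the reactant at its lowest located minimum, that is 9.1 kcal/mol higher, in electronic energy in the gas phase.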